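Student: Which bonds have to be made and broken in `[CH2:1]=[S+:2][O-:4].O=C(C(F)(F)F)[C:5]1=[CH:9]CCC1>>O=C(C(F)(F)F)[C@@:5]12CCC[C@@H:9]1[CH2:1][S:2][O:4]2`, and what becomes of the barrier of this step?

Tutor: Two bonds have to be made, C1-C9 and O4-C5, and no bond has to be broken outright. The step drawn here, read from left to right, is a 1,3-dipolar cycloaddition of a sulfine (a thiocarbonyl oxide) to an alkene. The ring that holds the reacting double bond sits under the dipole's middle atom, and the group on that ring's reacting carbon points away from that atom. Take the two molecules in turn. The sulfine has a methylene end, C1, doubly bonded to S2; S2 carries the positive charge and a single bond to O4, which carries the negative charge. The second molecule is a cyclopentene whose double bond runs between C5 and C9. C9 bears one hydrogen. C5 bears a ketone carbonyl group, and that carbonyl carbon also carries a trifluoromethyl group. C1-S2 drops to a single bond, and C9-C5 drops to a single bond. In the product the formal charges are gone, and S2 is a neutral sulfur with single bonds to C1 and O4. A new five-membered ring of C1, S2, O4, C5 and C9 shares the C9-C5 bond with the original carbocycle. C5 now carries O4 beside the carbonyl group, and C9 carries C1 beside its hydrogen.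

The geometries are those optimised in the gas phase, and a solvent model enters by single-point energies on them; barriers are heights above the separated molecules; the level is B3LYP-D3(BJ)/def2-SVP throughout, and the kind of energy is electronic. The barrier of this step is 3.4 kcal/mol in the gas phase, 5.0 kcal/mol in a conductor-like polarizable continuum model of acetonitrile; that makes a shift of +1.6 kcal/mol. Across the 492 steps counted in this class, this change of medium moves the barrier by +2.5 kcal/mol in the median; +1.2 kcal/mol to +3.6 kcal/mol covers eight of ten steps; this step, itself not counted, lies within that span. For a further step that belongs to this class, the class's rule gives that step's barrier in the conductor-like model of acetonitrile as the one in the gas phase plus 2.5 kcal/mol; the margin that goes with the estimate is 1.3 kcal/mol, the span's greatest distance from the median; that margin is on the change of medium alone; the margin of this class is larger than half of its median shift (1.3 kcal/mol against 2.5 kcal/mol): in eight of ten counted steps the barrier shifts the same way, by +1.2 kcal/mol at one end and +3.6 kcal/mol at the other. Taking this step as the case, 3.4 kcal/mol plus 2.5 kcal/mol is 5.9 kcal/mol; the calculation in the conductor-like model of acetonitrile gives 5.0 kcal/mol, a distance of 0.9 kcal/mol, inside the margin; without the 2.5 kcal/mol of the rule the gap is 1.6 kcal/mol. A basis as small as def2-SVP describes oxidised sulfur poorly. For steps of this kind the more reliable ωB97M-V/def2-TZVP puts the gas-phase barrier about 12 kcal/mol higher than B3LYP-D3(BJ)/def2-SVP does, which would make it about 15 kcal/mol for this step.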